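What do the atoms do in this step, and what correction does its reaction energy take?

Start with the groups as drawn, in `F[B-:4](F)([CH2:7][CH:6]=[CH2:2])[N+:9](CC1CC1)=[CH2:5]>>F[B:4](F)[N:9](CC1CC1)[CH2:5][CH2:2][CH:6]=[CH2:7]`. As drawn, from left to right, this step is a transfer of the allyl group from boron to the imine carbon within the adduct of an allylborane with an imine, over a ring of six, giving an aminoborane.

On the left stands one molecule with two formal charges, minus on boron B4 and plus on nitrogen N9. B4 bears two fluorine atoms beside the allyl chain, which is attached through its methylene carbon C7. That chain runs on through C6 to the terminal methylene carbon C2, with its double bond drawn between C2 and C6. Next to the reacting atoms, N9 bears a cyclopropylmethyl group, and C5 is a methylene end joined to N9 by a double bond.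

On the right stands one molecule again, this time with no formal charges. Its carbons C5, C2, C6 and C7 make one open chain, attached to N9 at C5 and ending in a double bond between C6 and C7.

One bond is new on the product side: C2-C5 forms between the terminal carbon of the allyl chain and the imine carbon. One bond is gone: C7-B4 breaks, parting the allyl chain from boron. C2-C6 drops to a single bond, and C6-C7 rises to a double bond. N9-C5 drops to a single bond.

For both reaction energies the reactant side's energy is taken off the product side's: a difference between the reactant and the product, each at its lowest located minimum; the level is B3LYP-D3(BJ)/def2-SVP in the gas phase, for geometries and harmonic frequencies too; the class is one in which one molecule becomes another; each species counts as an ideal gas at 1 atm, 298.15 K; what is called the entropy term is minus the temperature times the change of entropy: plus where entropy is lost, minus where it is gained. The correction of this step is +0.5 kcal/mol: its reaction energy is -23.2 kcal/mol in electronic energy and -22.7 kcal/mol in free energy. This correction is made of +1.6 kcal/mol in zero-point energy and thermal enthalpy and -1.1 kcal/mol in the entropy term. Whatever the class, over 17,607 computed steps in which one molecule becomes another, the largest with 26 non-hydrogen atoms, the middle one of the corrections is +0.1 kcal/mol; four in five stay between -1.6 kcal/mol and +3.1 kcal/mol; a step of an unknown class can go by the rule by the count of molecules: its electronic reaction energy alone, with a margin of 3.0 kcal/mol. In this one class 192 steps are counted: median correction +1.5 kcal/mol, four fifths of them between +0.5 kcal/mol and +2.6 kcal/mol; this step lies at the lower end of that range. To estimate the reaction energy in free energy of a further step of this class, add 1.5 kcal/mol to its electronic reaction energy and allow a margin of 1.1 kcal/mol, which is that range's greatest distance from the median and holds at least four in five of the counted corrections; the two margins come from how far the corrections scatter; the error of the level itself is in neither; a class whose margin is over half of its median (1.1 kcal/mol on 1.5 kcal/mol) settles the correction's sign in four cases of five and leaves its size between +0.5 kcal/mol and +2.6 kcal/mol: the sign carries over, the amount does not. This step by the count of molecules: -23.2 kcal/mol unchanged, against -22.7 kcal/mol from the calculation, a gap of 0.5 kcal/mol, inside the count's margin of 3.0 kcal/mol. The class's rule, worked likewise: -23.2 kcal/mol plus 1.5 kcal/mol gives -21.7 kcal/mol, and that lies 1.0 kcal/mol from the computed -22.7 kcal/mol, inside the class's margin of 1.1 kcal/mol; the nearer estimate is the one by the count of molecules.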